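In `COc1cccc(/[C:2](=[N:8]\C)[N:7]=[N+:5]=[N-:6])c1>>COc1cccc(-[c:2]2[n:8](C)[n:6][n:5][n:7]2)c1`, C2 carries a phenyl ring with a methoxy group in the meta position, N8 carries a methyl group, and N7 is the inner end of an azide group, the chain N7, N5, N6. The step drawn here, read from left to right, is an azide-tetrazole ring closure.

What is the molecule on the left? It is an open-chain compound with no ring through C2. That carbon is double-bonded to N8 and single-bonded to N7. The azide nitrogens are joined by two drawn double bonds, with a formal positive charge on N5 and a formal negative charge on N6.

What is the molecule on the right? It holds a five-membered tetrazole ring of one carbon and four nitrogens, with the atoms in the order C2, N8, N6, N5, N7. The drawing of this molecule has no formal charge.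

Which bond is new? N8-N6 forms and closes the ring, joining the nitrogen with the methyl group to the terminal azide nitrogen.

Which bonds are gone? No connection between atoms is lost. N8-C2, a double bond on the left, drops to a single bond. C2-N7, a single bond on the left, rises to a double bond. N7-N5, a double bond on the left, drops to a single bond.

Electronic energies in the gas phase are used throughout; a reaction energy is the difference between the reactant and the product, each at its lowest located minimum; the geometries come from B3LYP-D3(BJ)/def2-SVP and stay the same at both levels.

The reaction energy of this step is -18.4 kcal/mol at B3LYP/def2-SVP, -18.7 kcal/mol at B3LYP-D3(BJ)/def2-SVP, a shift of -0.3 kcal/mol.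

In this class, with 401 steps counted, the same change of level shifts the reaction energy by -0.8 kcal/mol in the median, by -1.2 kcal/mol to -0.3 kcal/mol in eight of ten; among those counted, this step lies at the upper end of that span.

With a further step of this class in hand, the class's rule gives its reaction energy at B3LYP-D3(BJ)/def2-SVP as the one at B3LYP/def2-SVP less 0.8 kcal/mol, allowing 0.5 kcal/mol, that span's farthest reach from its median; what the margin covers is the shift's spread among the counted steps, not the error of either level.

On this step: -18.4 kcal/mol less 0.8 kcal/mol gives -19.2 kcal/mol; the calculation at B3LYP-D3(BJ)/def2-SVP has -18.7 kcal/mol, a gap of 0.5 kcal/mol, inside the margin.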